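`O=[N+]([O-])c1cccc(-c2cn[c:5]([N:8]=[N+:6]=[N-:4])[n:3]c2)c1>>O=[N+]([O-])c1cccc(-c2cn[c:5]3[n:8][n:6][n:4][n:3]3c2)c1`

`c1ccc(-c2cn[c:5]([N:8]=[N+:6]=[N-:4])[n:3]c2)cc1>>c1ccc(-c2cn[c:5]3[n:8][n:6][n:4][n:3]3c2)cc1`

The pair shown is made of two reactions of a single class: each time, from left to right as drawn, an azide-tetrazole ring closure.

The single change between the two structures is a nitro group: the 3-nitrophenyl member carries it on the outer benzene ring, meta to the bond that joins this ring to the heterocycle, and the phenyl member has a hydrogen at that position. On the left-hand side of each reaction stands a pyrimidine ring with an azide group on C5, the carbon between N3 and the other ring nitrogen. The azide is a chain of three nitrogens: N8 bonded to C5, then N6, then the terminal N4, which bears a formal negative charge beside the formal positive charge of N6. On the right-hand side of each reaction stands a fused bicycle, in which a five-membered ring shares one edge with the six-membered ring. The atoms of the new ring are C5, N8, N6, N4 and N3, and the shared edge is C5-N3. The new bond is N3-N4, which closes the ring; no bond between two atoms is gone. C5-N8, a single bond on the left-hand side, gains double-bond character on the right-hand side, and the formal charges of N6 and N4 are gone. On both sides the aryl group is on the ring carbon opposite C5, with one ring carbon between it and N3. The nitro group stands on no atom whose bonds change and next to none: it is further off, on the outer ring.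

Which member has the lower, that is the more negative, reaction energy is said only for differences above 1.0 kcal/mol; either member's reaction energy is a difference between the reactant and the product, each at its lowest located minimum: right-hand side less left-hand side; the structures of reactants and products were optimised once, at B3LYP-D3(BJ)/def2-SVP, and both levels use them; what is compared throughout is the electronic reaction energy in the gas phase.

For the reaction energy at B3LYP/def2-SVP the calculation returns 8.0 kcal/mol for the 3-nitrophenyl member and 6.9 kcal/mol for the phenyl member; the phenyl member's reaction energy is the lower of the two, by 1.1 kcal/mol.

The reaction energies at B3LYP-D3(BJ)/def2-SVP are 7.2 kcal/mol (the 3-nitrophenyl member) and 6.1 kcal/mol (the phenyl member); the phenyl member's reaction energy is the lower of the two, by 1.1 kcal/mol.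

The phenyl member's reaction energy less the 3-nitrophenyl member's equals the energy of an exchange on paper, in which the phenyl member's reaction runs forwards and the 3-nitrophenyl member's backwards.

On going from B3LYP/def2-SVP to B3LYP-D3(BJ)/def2-SVP the reaction energy of the 3-nitrophenyl member shifts by -0.8 kcal/mol, the one of the phenyl member by -0.8 kcal/mol; the difference is -1.1 kcal/mol both times: unchanged to the tenth.

Within the class (447 counted pairs from 391 reactions), this change of level shifts a reaction energy by 0.7 kcal/mol and the difference within a pair by 0.1 kcal/mol, median sizes; in eight pairs out of ten the difference changes by at most 0.1 kcal/mol; a lower member is named at B3LYP/def2-SVP in 166 pairs; at B3LYP-D3(BJ)/def2-SVP that member stays lower in 159, gives way in none, and the call is too close in 7; this pair was itself counted for the class.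

On a further pair from this class, carry the difference at B3LYP/def2-SVP over unchanged; eight times out of ten the difference at B3LYP-D3(BJ)/def2-SVP lies within 0.1 kcal/mol of that; of the 166 ranked pairs the ranking survives in 159; one reaction energy alone shifts by 0.7 kcal/mol in the median, at least double the 0.1 kcal/mol of a difference; whether either level is right in itself, these counts do not say.

The rule holds exactly here: the difference is the same to the tenth at both settings; the phenyl member stays the lower member, at B3LYP/def2-SVP and at B3LYP-D3(BJ)/def2-SVP.

How often such an estimate holds was counted on some computed cases of the class; for further cases it may hold less often.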